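`COc1ccc(-[c:6]2[n:7][s:4][c:8](=O)[o:3]2)cc1>>COc1ccc([C:6]#[N+:7][S-:4])cc1.O=[C:8]=[O:3]`

`O=[c:8]1[o:3][c:6](-c2ccncc2)[n:7][s:4]1>>O=[C:8]=[O:3].c1cc([C:6]#[N+:7][S-:4])ccn1`

The two reactions drawn here belong to one class: read from left to right, each is a loss of carbon dioxide from a 1,3,4-oxathiazol-2-one to a nitrile sulfide.

The single change between the two structures is the aromatic ring on C6: the 4-methoxyphenyl member carries a benzene ring with a methoxy group para to the point of attachment, and the 4-pyridyl member carries a pyridine ring with its ring nitrogen in that para position. The changed group therefore sits directly on a reacting atom, one that gives up a ring bond. Each reactant contains a five-membered heterocycle of two carbons, one nitrogen, one sulfur and one oxygen. Going round the ring in both members, C6 is bonded to N7, N7 to S4, S4 to C8, C8 to O3 and O3 to C6; C8 also bears an exocyclic carbonyl oxygen. Two ring bonds break, C6-O3 and S4-C8, and no pair of atoms that stands apart in the reactant becomes bonded. C8-O3 rises to a double bond, and C8 departs with its two oxygens as carbon dioxide. The other product is the nitrile sulfide, a chain of C6, N7 and S4 that keeps the aromatic ring on C6. In it, C6-N7 is drawn as a triple bond, with a positive formal charge on N7 and a negative one on S4.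

Two barriers that lie 1.0 kcal/mol or less apart count as too close to call; each structure is the one optimised at B3LYP-D3(BJ)/def2-SVP, whatever the level of its energy; every barrier below is an electronic energy in the gas phase; either member's barrier starts from the reactant at its lowest located minimum. At B3LYP-D3(BJ)/def2-SVP, the 4-methoxyphenyl member has a barrier of 33.4 kcal/mol and the 4-pyridyl member one of 34.8 kcal/mol, a gap of 1.4 kcal/mol with the 4-methoxyphenyl member as the lower. At ωB97M-V/def2-TZVP the calculation gives 40.5 kcal/mol for the 4-methoxyphenyl member and 43.1 kcal/mol for the 4-pyridyl member; between the two lies a gap of 2.6 kcal/mol, the 4-methoxyphenyl member being the lower. The 4-methoxyphenyl member's barrier moves by +7.1 kcal/mol from B3LYP-D3(BJ)/def2-SVP to ωB97M-V/def2-TZVP, the 4-pyridyl member's by +8.3 kcal/mol; with its sign, as the 4-pyridyl member's barrier less the 4-methoxyphenyl member's, the gap reads +1.4 kcal/mol and then +2.6 kcal/mol: a move of 1.2 kcal/mol. Taking the counted pairs of the class together, 189 pairs of 157 reactions, by size, the median move is 7.5 kcal/mol for a barrier and 0.4 kcal/mol for a gap, and eight gaps of ten move by 1.0 kcal/mol or less; 73 of the pairs have a gap that is called at B3LYP-D3(BJ)/def2-SVP: at ωB97M-V/def2-TZVP the order is kept in 71 of these, turned round in none and too close to call in 2; this pair is among those counted. Where a further pair of the class comes in, take the gap at B3LYP-D3(BJ)/def2-SVP as the estimate of the gap at ωB97M-V/def2-TZVP, usually to within 1.0 kcal/mol; against a gap's 0.4 kcal/mol, a barrier's own median move is 7.5 kcal/mol: twice as much or more; how true either level is lies outside these numbers. Here the gap moves by 1.2 kcal/mol and so lies beyond the 1.0 kcal/mol that eight of ten keep; the 4-methoxyphenyl member has the lower barrier at B3LYP-D3(BJ)/def2-SVP and at ωB97M-V/def2-TZVP alike: the order holds.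

How often such an estimate holds was counted on some computed cases of the class; for further cases it may hold less often.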